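How does this reaction go, `CCO[C:8]1=[CH:7][CH:6]=[CH:9][C@@H:1]1[Si:3](C)(C)C>>CCO[C@@:8]1([Si:3](C)(C)C)[CH:7]=[CH:6][CH:9]=[CH:1]1`, and how high is its barrier?

Start with the two bonds at silicon: Si3-C8 forms and Si3-C1 breaks. Nothing else is made or broken outright, and both of these belong to one silicon atom, the centre of the trimethylsilyl group. Now read the left side of the arrow. The ring has five members, all carbon, and going round it you meet C1, C8, C7, C6, C9 and then C1 again. C1 is the saturated ring carbon: it holds one hydrogen and the silyl group. C8 is its direct neighbour in the ring and holds the ethoxy group. The two double bonds of the reactant lie at C8-C7 and C6-C9. So silicon has to cross a single ring position, from C1 to the adjacent C8, and the ethoxy group stays where it is.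

Now read the right side. C8 is the saturated ring carbon there, with the ethoxy group and the silyl group both on it, and C1 still holds its hydrogen. A carbon with four single bonds cannot keep a double bond, so the double bonds of the ring have to shift as well. C8-C7 drops to a single bond and C6-C9 drops to a single bond. C1-C9 rises to a double bond and C7-C6 rises to a double bond. The ring keeps its five members and its two double bonds, each of C1, C9, C6 and C7 carries one hydrogen on the product side, and reactant and product are isomers. Everything happens within one molecule, in this one step. What remains is the cost of getting the silicon across.

No structure was relaxed in a solvent: each number there rests on single points at the gas-phase geometries and is set against the gas phase; energies are electronic, at B3LYP-D3(BJ)/def2-SVP, the barrier counted from the minimum at the reactant end of the path; 0.5 kcal/mol or less counts as about the same. The calculation finds a barrier of 19.2 kcal/mol in the gas phase. In the conductor-like model acetonitrile raises the barrier by 0.5 kcal/mol and toluene raises it by 0.3 kcal/mol: both count as about the same as in the gas phase. In SMD acetonitrile raises the barrier by 0.6 kcal/mol and toluene raises it by 0.3 kcal/mol: the second counts as about the same as in the gas phase. The conductor-like model and SMD lie within 0.5 kcal/mol of each other in the barrier, for each solvent. By charge is meant the IAO charge. The labelled atoms are Si3 and the ring carbons C1, C8, C7, C6 and C9, and the bonds that change at them are Si3-C8, which forms, Si3-C1, which breaks, C1-C9 and C7-C6, which rise to double bonds, and C8-C7 and C6-C9, which drop to single bonds. At the transition state the labelled atoms bear 0.12 e less charge, signs aside, than at the reactant end of the path. Of every 100 steps computed alike whose labelled atoms bear over 0.10 e less charge, signs aside, at the transition state, acetonitrile in the conductor-like model lowers the barrier in 31, leaves it about the same in 35 and raises it in 34: this step is one of the 35 with about the same barrier; in SMD acetonitrile raises this step's barrier.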